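`CS(=O)(=O)[N:1]=[N+:8]=[N-:2].C[C:9]#[C:3]c1ccco1`

The azide carries a methylsulfonyl group on N1, the nitrogen at one end of its chain of three nitrogens. N8 is the central nitrogen of that chain, and N2, at the other end, has no substituent. The sulfur of the sulfonyl group holds two oxygens and a methyl group and is bonded directly to N1, so this group stands right on a reacting atom. The partner is an alkyne with one group on each of its two carbons: C9 carries a methyl group, and C3 carries a furan ring, attached through the ring carbon next to the ring oxygen. Neither carbon of the triple bond C9-C3 holds a hydrogen.

The whole change as drawn is `CS(=O)(=O)[N:1]=[N+:8]=[N-:2].C[C:9]#[C:3]c1ccco1>>CS(=O)(=O)[n:1]1[n:8][n:2][c:3](-c2ccco2)[c:9]1C`.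

The step drawn here, read from left to right, is a 1,3-dipolar cycloaddition of an azide to an alkyne.

Reading the two sides against each other, two bonds form, N1-C9 and N2-C3. N1 thus ends up joined to C9, the carbon with the methyl group, and N2 ends up joined to C3, the carbon with the furan ring. In the drawn product the three nitrogens and the two alkyne carbons make up a five-membered ring, with N8 between N1 and N2 and with C9 next to C3. The sulfonyl group stays on N1, the methyl group on C9 and the furan ring on C3.

With the structures read, the path can be followed from the reactant end. The level here is B3LYP-D3(BJ)/def2-SVP in the gas phase and the kind of energy electronic energy, save where another is named; a barrier is measured from the complex of the two partners. Bond orders are Wiberg bond orders in the IAO basis.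

How far apart are N1 and C9, and N2 and C3, near the reactant end of the path? The point at 3% of the stretch of the path in which the bonds change has an electronic energy at B3LYP-D3(BJ)/def2-SVP in the gas phase of 17.2 kcal/mol above the complex of the two partners, with 2.50 Å for N1-C9 (bond order 0.07), 2.49 Å for N2-C3 (0.08).

The saddle point is the next thing to place. Where does the transition state lie? The transition state lies at 28% of the stretch of the path in which the bonds change.

How high does the climb go? The calculation gives a 21.9 kcal/mol barrier above the complex of the two partners, in electronic energy at B3LYP-D3(BJ)/def2-SVP in the gas phase. Beside it stands a 24.8 kcal/mol barrier above the complex of the two partners, in electronic energy at ωB97M-V/def2-TZVP//B3LYP-D3(BJ)/def2-SVP in the gas phase.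

How far have the bond changes come at the saddle point? Judged by how far the bond changes have come at the transition state, 21% on average (under 40% early, over 60% late), the transition state is early; the per cent of the stretch says where it lies on the way, which is another measure.

Which lengths and bond orders do N1-C9 and N2-C3 have at the transition state? The point at 28% of the stretch of the path in which the bonds change has an electronic energy at B3LYP-D3(BJ)/def2-SVP in the gas phase of 21.9 kcal/mol above the complex of the two partners, with 2.28 Å for N1-C9 (bond order 0.22), 2.15 Å for N2-C3 (0.30).

The point at 28% of that stretch is not the path's end: its energy stands 80.7 kcal/mol above the minimum at the product end of the path. The step carries a -58.8 kcal/mol reaction energy between the minima at the two ends of the path, in electronic energy at B3LYP-D3(BJ)/def2-SVP in the gas phase.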